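Start with what sits on the reacting carbons. The diene `[CH2:2]=[CH:5][C:6](=[CH2:8])Br` carries a bromine on C6, an inner carbon of the chain that runs C2, C5, C6, C8. The alkene `[CH2:1]=[C:3](Cl)C(=O)OC` carries both a chlorine and a methyl ester group on C3, while C1 is a plain methylene end. C2-C1 forms and C8-C3 forms, giving the cyclohexene `COC(=O)[C@:3]1(Cl)[CH2:1][CH2:2][CH:5]=[C:6](Br)[CH2:8]1`. In that product C3 has four non-hydrogen neighbours, and the ring double bond lies between C5 and C6.

The forecaster reasoned that the diene would have to pay for reaching its s-cis shape, and that this cost should be part of a barrier counted from the free molecules. It reasoned that chlorine and ester should make the alkene a willing partner, while the bromine was expected to bring only a small speed-up. It also thought that the chlorine on C3 would resist the approach of C8, so the barrier was expected to lie somewhat above that of an unsubstituted diene with a simple acrylate. For the reaction energy, the forecaster argued that trading pi bonds for sigma bonds should release a lot, and that the loaded C3 and the ester's lost conjugation would take some of it back.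

A word on conventions: what follows is electronic energy at ωB97M-V/def2-TZVP on geometries from B3LYP-D3(BJ)/def2-SVP in the gas phase wherever nothing else is named, with each barrier counted from the separated molecules. For the saddle point, an endo ring of six reacting atoms, the calculation finds a barrier in electronic energy above the separated molecules at ωB97M-V/def2-TZVP//B3LYP-D3(BJ)/def2-SVP in the gas phase that comes to 17.2 kcal/mol. The blind forecast of 19.0 kcal/mol for the barrier in electronic energy above the separated molecules at ωB97M-V/def2-TZVP//B3LYP-D3(BJ)/def2-SVP in the gas phase was 1.8 kcal/mol too high, which counts as a hit. On the energy of the whole step, the blind forecast of -38.0 kcal/mol for the reaction energy in electronic energy between the separate, relaxed molecules of the two sides at ωB97M-V/def2-TZVP//B3LYP-D3(BJ)/def2-SVP in the gas phase was 12.5 kcal/mol too high.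

That number is only one way of quoting the climb. With vibrations included, going from electronic energy to electronic energy with zero-point energy at B3LYP-D3(BJ)/def2-SVP in the gas phase raises the barrier, counted from the separated molecules, by 1.6 kcal/mol. Going from electronic energy to enthalpy at B3LYP-D3(BJ)/def2-SVP in the gas phase moves the barrier, counted from the separated molecules, by 1.0 kcal/mol, which counts as about the same. The free energy of activation is the difference in free energy between the transition state and the chosen starting point, the quantity that enters a rate expression. Quoted that way, the same saddle point has a barrier in free energy (low modes after Grimme, 1 M) above the separated molecules at ωB97M-V/def2-TZVP//B3LYP-D3(BJ)/def2-SVP in the gas phase that comes to 31.2 kcal/mol.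

The starting point of the count matters as well. If the two molecules meet as a complex before reacting, the result is a barrier in electronic energy above the complex of the two partners at ωB97M-V/def2-TZVP//B3LYP-D3(BJ)/def2-SVP in the gas phase that comes to 20.8 kcal/mol.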